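The molecule holds a piperidine ring, an oxadiazole ring and a benzene ring, joined in a chain. It is drawn as `[CH2:4]1[CH2:2][CH2:1][N:8]([CH2:6][C@@H:7]1[C:3](O)=O)[CH2:5]c1oc(nn1)-c1ccc(cc1O)O`. The piperidine nitrogen N8 carries the methylene carbon C5, and this carbon links the piperidine to the oxadiazole. The oxadiazole bonds directly, through its opposite carbon, to the benzene ring, which bears hydroxy groups ortho and para to that bond. The piperidine carbon C7 carries C3, the carbon of a carboxylic acid group. No bond forms or breaks: this is a piperidine ring passing out of its chair. The atoms that fold are C7-C6-N8-C1-C2-C4, and a bond from C4 to C7 closes them into the ring. OrbMol v2 (a neural network potential) produced energies and coordinates. Substituents sit on this ring at C7 and N8, with C6 between those atoms, while the oxadiazole and benzene rings lie outside it, attached through C5. The drawing leaves several matters open. Which chair is the start, and where do C3 and C5 point in it? What shape does the ring reach at the end? How far does the pucker of the ring go, and does the geometry at N8 change along the way? How far above the start do the saddle point and the end lie? The chair is the one in which C3 on C7 is equatorial and C5 on N8 is equatorial. A chair stands at the start and a twist-boat at the end. The ring's puckering amplitude goes from 0.58 Å in the chair to 0.59 Å in the transition state and to 0.78 Å in the twist-boat. In the chair the angle sum at N8 is about 340°, at the saddle point 335°, in the twist-boat about 340°. The potential approximates ωB97M-V in def2-TZVPD. The energies now follow for the same path. The scale is gas-phase electronic energy, from the first minimum. The path crosses a saddle point 10.0 kcal/mol above the start. One initial conformer stands behind the barrier. The end lies 4.9 kcal/mol above the start, which leaves 5.1 kcal/mol for the reverse step. This is the first leg of a ring inversion; the way on to the other chair was not computed.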